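The bonds at issue in `CC(C)/[CH:3]=[S+:7]/[O-:2].C[C:8](c1ccoc1)=[CH2:5]>>CC(C)[C@@H:3]1[S:7][O:2][CH2:5][C@@:8]1(C)c1ccoc1` are C3-C8 and O2-C5, which form, and C3-S7 and C8-C5, each of which drops to a single bond; no bond breaks as drawn. As drawn, from left to right, this step is a 1,3-dipolar cycloaddition of a sulfine (a thiocarbonyl oxide) to an alkene.

The sulfine `CC(C)/[CH:3]=[S+:7]/[O-:2]` carries an isopropyl group and one hydrogen on C3, and C3 is doubly bonded to S7. S7 bears the formal positive charge and is singly bonded to O2, which bears the formal negative charge. S7-O2 is drawn as a single bond on both sides of the arrow. In the alkene `[CH2:5]=[C:8](C)c1ccoc1`, C8 and C5 are doubly bonded. C5 is a methylene end with two hydrogens. C8 bears a methyl group and a furan ring, joined through a ring carbon that is one atom removed from the ring oxygen. The furan ring takes part in none of the bonds that change.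

Each new bond joins one end of the unit C3, S7, O2 to one end of the alkene: the carbon end C3 bonds to the substituted carbon C8, and the oxygen end O2 bonds to the methylene carbon C5. The transition state is endo, and in it the reacting atoms C3, S7, O2, C5 and C8 form a ring of five atoms. Endo and exo go by the alkene's methyl group here, and not by its aryl group.

The product `CC(C)[C@@H:3]1[S:7][O:2][CH2:5][C@@:8]1(C)c1ccoc1` holds a new saturated five-membered ring in which sulfur and oxygen are directly bonded, and it carries no formal charges. C8 now bears four carbon substituents, and C3 and C8 are drawn as stereocentres.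

Electronic energies in the gas phase, barriers from the separated molecules; both levels on geometries from B3LYP-D3(BJ)/def2-SVP. 9.8 kcal/mol at B3LYP-D3(BJ)/def2-SVP, 21.7 kcal/mol at ωB97M-V/def2-TZVP: this step's barrier moves by +11.9 kcal/mol between the two. Its class, 423 steps computed alike, has a median of +11.7 kcal/mol for that change, with eight of ten from +10.7 kcal/mol to +12.6 kcal/mol: this step lies inside that span. A next step of this class computed alike: its barrier at B3LYP-D3(BJ)/def2-SVP plus the class's median, give or take 1.0 kcal/mol, is what to expect at ωB97M-V/def2-TZVP: it held in eight of ten or more of these steps. For this step too the sum came within the allowance: 21.5 kcal/mol, 0.2 kcal/mol from its barrier at ωB97M-V/def2-TZVP.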